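What sits on the atoms that react? Start from the drawing: `CCC(=O)c1cc[c:8](-[c:9]2[n:1][o:2][c:7](=O)[o:4]2)s1>>CCC(=O)c1cc[c:8]([N:1]=[C:9]=[O:4])s1.O=[C:7]=[O:2]`. The reactant holds a five-membered ring. In that ring C9 is bonded to N1 and O4, C7 is bonded to O2 and O4, and C7 also bears a carbonyl oxygen. Outside the ring, C9 is joined to C8, a carbon of a thiophene ring. The sulfur atom stands next to C8, and the carbon on the other side of the sulfur bears a propanoyl group.

Which bonds have to change? C8-N1 forms, and C8-C9, N1-O2 and C7-O4 break. On the right, C9 stands between N1 and O4, while C7 and O2 belong to carbon dioxide. The step drawn here, read from left to right, is a loss of carbon dioxide from a dioxazolone to an isocyanate (the Lossen type).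

What should all this cost, and what should it pay? The forecaster reasoned that a ring with a weak nitrogen-oxygen bond would give way to two very stable unsaturated molecules, and it expected a strongly downhill reaction. The forecaster thought that the barrier would be set mainly by stretching the nitrogen-oxygen bond and the ring carbon-oxygen bond. It expected the thiophene ring to migrate well, and it judged that the propanoyl group would slow this only slightly.

How high is the climb, then, and in which energy? Here the level is ωB97M-V/def2-TZVP//B3LYP-D3(BJ)/def2-SVP in the gas phase, energies are told in electronic energy and a barrier is measured from the reactant at its lowest located minimum, save where something else is named. For this step the calculation finds a barrier of 44.9 kcal/mol above the reactant at its lowest located minimum, in electronic energy at ωB97M-V/def2-TZVP//B3LYP-D3(BJ)/def2-SVP in the gas phase. The blind forecast of 32.0 kcal/mol for the barrier in electronic energy above the reactant at its lowest located minimum at ωB97M-V/def2-TZVP//B3LYP-D3(BJ)/def2-SVP in the gas phase proved 12.9 kcal/mol too low.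

Is that the only number one may quote for this saddle point? Zero-point motion leaves a barrier of 41.7 kcal/mol above the reactant at its lowest located minimum, in electronic energy with zero-point energy at ωB97M-V/def2-TZVP//B3LYP-D3(BJ)/def2-SVP in the gas phase. The enthalpy of activation is the difference in enthalpy between the saddle point and the reactant, the part of the free energy of activation that holds no entropy term. Here it comes out as a barrier of 42.5 kcal/mol above the reactant at its lowest located minimum, in enthalpy at ωB97M-V/def2-TZVP//B3LYP-D3(BJ)/def2-SVP in the gas phase. Next stands a barrier of 40.5 kcal/mol above the reactant at its lowest located minimum, in free energy (harmonic, 1 atm) at ωB97M-V/def2-TZVP//B3LYP-D3(BJ)/def2-SVP in the gas phase. The soft vibrations, treated apart, give a barrier of 40.9 kcal/mol above the reactant at its lowest located minimum, in free energy (low modes after Grimme, 1 atm) at ωB97M-V/def2-TZVP//B3LYP-D3(BJ)/def2-SVP in the gas phase.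

And the standard state? The harmonic treatment gives a barrier of 40.5 kcal/mol above the reactant at its lowest located minimum, in free energy (harmonic, 1 M) at ωB97M-V/def2-TZVP//B3LYP-D3(BJ)/def2-SVP in the gas phase. The other treatment gives a barrier of 40.9 kcal/mol above the reactant at its lowest located minimum, in free energy (low modes after Grimme, 1 M) at ωB97M-V/def2-TZVP//B3LYP-D3(BJ)/def2-SVP in the gas phase.

What happens if the geometries stay and the method changes? On the geometries optimised at B3LYP-D3(BJ)/def2-SVP, the saddle point's and those of the minima on both sides, the barrier in electronic energy above the reactant at its lowest located minimum in the gas phase comes to 41.5 kcal/mol at B3LYP-D3(BJ)/def2-SVP, 46.8 kcal/mol at M06-2X/6-311+G(d,p), 49.6 kcal/mol at M06-2X/def2-TZVP and 44.9 kcal/mol at ωB97M-V/def2-TZVP. And measured from the level that made the geometries? With B3LYP-D3(BJ)/def2-SVP as the reference, M06-2X/6-311+G(d,p)//B3LYP-D3(BJ)/def2-SVP gives a barrier, counted from the reactant at its lowest located minimum, that is 5.3 kcal/mol higher, in electronic energy in the gas phase. Likewise, with B3LYP-D3(BJ)/def2-SVP as the reference, M06-2X/def2-TZVP//B3LYP-D3(BJ)/def2-SVP gives a barrier, counted from the reactant at its lowest located minimum, that is 8.1 kcal/mol higher, in electronic energy in the gas phase.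

Where does the step lead? The path ends with a reaction energy that comes to -39.3 kcal/mol between the minima at the two ends of the path, in electronic energy at ωB97M-V/def2-TZVP//B3LYP-D3(BJ)/def2-SVP in the gas phase. The geometry's own level gives a reaction energy that comes to -44.4 kcal/mol between the minima at the two ends of the path, in electronic energy at B3LYP-D3(BJ)/def2-SVP in the gas phase. Full separation brings a reaction energy that comes to -36.9 kcal/mol between the separate, relaxed molecules of the two sides, in electronic energy at ωB97M-V/def2-TZVP//B3LYP-D3(BJ)/def2-SVP in the gas phase. The blind forecast of -52.0 kcal/mol for the reaction energy in electronic energy between the separate, relaxed molecules of the two sides at ωB97M-V/def2-TZVP//B3LYP-D3(BJ)/def2-SVP in the gas phase proved 15.1 kcal/mol too low.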